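`COc1cc[c:8](-[c:2]2[n:1][o:5][c:9](=O)[o:6]2)cc1>>COc1cc[c:8]([N:1]=[C:2]=[O:6])cc1.O=[C:9]=[O:5]`

`N#Cc1cc[c:8](-[c:2]2[n:1][o:5][c:9](=O)[o:6]2)cc1>>N#Cc1cc[c:8]([N:1]=[C:2]=[O:6])cc1.O=[C:9]=[O:5]`

Read from left to right, both reactions drawn here are of one class: each is a loss of carbon dioxide from a dioxazolone to an isocyanate (the Lossen type).

The single change between the two structures lies in the group on C2: the 4-methoxyphenyl member carries a methoxy group on its benzene ring, and the 4-cyanophenyl member carries a cyano group at the same ring position. In both members the reactant holds a five-membered dioxazolone ring, made up of C2, N1, O5, C9 and O6, with a double bond between C2 and N1 and a carbonyl oxygen outside the ring on C9. C8 is the benzene ring carbon attached to C2. The methoxy or cyano group stands on the ring carbon opposite C8, three ring bonds away from it, so the changed group sits on no reacting atom and next to none. The same bonds change in both reactions. The new bond C8-N1 forms, and C8-C2 breaks. N1-O5 and C9-O6 break as well, which opens the ring. C2-O6 rises to a double bond, and so does O5-C9. The products are an isocyanate, in which C8 is bonded to N1 in the chain N1, C2, O6, and carbon dioxide, made up of C9, O5 and the carbonyl oxygen.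

Two barriers that lie 1.0 kcal/mol or less apart count as too close to call; either member's barrier starts from the reactant at its lowest located minimum; the geometries come from B3LYP-D3(BJ)/def2-SVP for both levels; every barrier below is an electronic energy in the gas phase.

At B3LYP-D3(BJ)/def2-SVP the calculation gives 41.5 kcal/mol for the 4-methoxyphenyl member and 42.6 kcal/mol for the 4-cyanophenyl member; the gap is 1.1 kcal/mol, and the lower barrier is the 4-methoxyphenyl member's.

The barriers at B3LYP-D3(BJ)/def2-TZVP are 37.0 kcal/mol for the 4-methoxyphenyl member and 38.3 kcal/mol for the 4-cyanophenyl member: the two lie 1.3 kcal/mol apart, and the 4-methoxyphenyl member has the lower barrier.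

Set against B3LYP-D3(BJ)/def2-SVP, B3LYP-D3(BJ)/def2-TZVP moves the 4-methoxyphenyl member's barrier by -4.5 kcal/mol and the 4-cyanophenyl member's by -4.3 kcal/mol; with its sign, as the 4-cyanophenyl member's barrier less the 4-methoxyphenyl member's, the gap reads +1.1 kcal/mol and then +1.3 kcal/mol: a move of 0.2 kcal/mol.

Over 269 counted pairs, made of 190 reactions of this class, 4.1 kcal/mol is the median size of a barrier's move and 0.1 kcal/mol that of a gap's; eight of ten gaps move by 0.3 kcal/mol or less; the order that is called at B3LYP-D3(BJ)/def2-SVP, in 63 pairs, stands at B3LYP-D3(BJ)/def2-TZVP in 49, is turned round in none and is too close to call in 14; this pair is one of those counted.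

With a further pair of the class in view, the gap at B3LYP-D3(BJ)/def2-SVP stands for the gap at B3LYP-D3(BJ)/def2-TZVP, give or take 0.3 kcal/mol in eight cases of ten; against a gap's 0.1 kcal/mol, a barrier's own median move is 4.1 kcal/mol: twice as much or more; none of these numbers says how accurate either level is.

With 0.2 kcal/mol, the move of this pair's gap lies within the 0.3 kcal/mol that eight of ten keep; the pair's order holds: the 4-methoxyphenyl member has the lower barrier at B3LYP-D3(BJ)/def2-SVP and at B3LYP-D3(BJ)/def2-TZVP.

How often such an estimate holds was counted on some computed cases of the class; for further cases it may hold less often.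

Outside that comparison, on the same geometries, the more reliable ωB97M-V/def2-TZVP gives barriers of 44.8 kcal/mol for the 4-methoxyphenyl member and 45.0 kcal/mol for the 4-cyanophenyl member. By those values the two barriers are too close to rank.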